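Student: If I see only the two drawn reactants and the product, how high a barrier and what kind of transition state does this step have?

Tutor: Let me begin with what a forecaster thought who was given just that much. The forecaster pictured the carbon-nitrogen double bond of the small imine being inserted into a carbon-carbon single bond of the other reactant. It reasoned that the formyl carbon would be handed from a carbon to a nitrogen while a carbon-carbon bond closed on the opposite side. The forecaster argued that orbitals should overlap poorly in so small a ring, so that the barrier would be costlier than that of a gentle pericyclic step. It thought that the barrier should still stay below the cost of simply tearing a bond apart homolytically.

On the look of the transition state, the forecaster reasoned that the product would hold a strong amide-type bond in exchange for a weaker imine pi bond. That should pull the transition state toward the reactant side, the forecaster thought, but it held that breaking a whole carbon-carbon single bond would keep it near the middle. It expected the new carbon-carbon contact to be still long, and it expected the breaking bond to be stretched appreciably.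

Now let us read the structures ourselves. The reactants are `C[N:6]=[CH2:3]` and `C/N=[CH:8]/[CH:9]=O`, and the product is the single molecule `C/N=[CH:8]/[CH2:3][N:6](C)[CH:9]=O`. In the second reactant C8 is bonded to C9, which carries the carbonyl oxygen. In the product C3 stands between C8 and N6, and N6 holds C9. So C3-C8 forms, N6-C9 forms and C9-C8 breaks. C3-N6 drops to a single bond. The four reacting atoms C3, N6, C9 and C8 make up a ring of four at the saddle point.

What does that ring look like? The calculation gives 2.09 Å for C3-C8 and 1.60 Å for N6-C9 and 1.85 Å for C9-C8 at the transition state. To ask how much bonding stands behind these distances we need a convention: by bond order is meant the Wiberg bond order in the IAO basis, by charge the IAO charge, at B3LYP-D3(BJ)/def2-SVP on the data set's geometries. The calculation then gives a C3-C8 bond order of 0.35 at the transition state, an N6-C9 bond order of 0.71 and a C9-C8 bond order of 0.54. For the fourth side of the ring it gives a C3-N6 bond order of 1.36. On how far each forming bond has come: C3-C8 has made 35% of its change in bond order, and N6-C9 has made 57% of its change in bond order. For the breaking bond, C9-C8 has made 47% of its change in bond order. On the two forming bonds: at the transition state, C3-C8 is less advanced than N6-C9. As an overall figure, the three forming and breaking bonds have made 47% of their change in bond order on average at the transition state, and the calculation gives a synchronicity of 0.87 at the transition state.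

Now the energies, and a word on how they are counted: unless something else is named, an energy here is an electronic energy at B3LYP-D3/TZVP in the gas phase, and a barrier is counted from the separate reactants, each as the data set optimised it on its own. The energies are the RGD1 data set's own, at B3LYP-D3/TZVP; the set assigned the saddle point to this reaction with a trained classifier and reports no path followed from it at a DFT level; bond orders and charges are ours, at B3LYP-D3(BJ)/def2-SVP on the data set's geometries. The calculation gives a barrier of 57.5 kcal/mol in electronic energy at B3LYP-D3/TZVP in the gas phase (above the separate reactants, each as the data set optimised it on its own). For the two sides of the reaction it gives a reaction energy of -35.7 kcal/mol in electronic energy at B3LYP-D3/TZVP in the gas phase (between the molecules of the two sides, each as the data set optimised it on its own). For the way back it gives a reverse barrier of 93.2 kcal/mol in electronic energy at B3LYP-D3/TZVP in the gas phase (above the product as the data set optimised it on its own).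

That leaves the guesses, one at a time. On the height of the barrier: the blind forecast of 40.0 kcal/mol for the barrier in electronic energy at B3LYP-D3/TZVP in the gas phase (above the separate reactants, each as the data set optimised it on its own) came out 17.5 kcal/mol too low. On where the saddle point lies between the two sides: the blind forecast that the transition state would be central holds: the saddle point is central. On the forming carbon-carbon bond: the blind forecast of 2.15 Å for C3-C8 at the transition state came out 0.06 Å too long, which counts as a hit. On the breaking carbon-carbon bond: the forecast of 1.90 Å for C9-C8 came out 0.05 Å too long, which counts as a hit.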